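Question: how does the ring of `C[C@H]1COCO1` open to `[CH-]=[O+]COCC`, where on the path does the transition state lie, and how high is the barrier?

Start with the drawn structures, `C[C@@H:5]1OC[O:2][CH2:6]1>>C[CH2:5]OC[O+:2]=[CH-:6]`. The reactant is a five-membered ring with two oxygen atoms. C5 is a ring carbon that bears a methyl group and is bonded to one ring oxygen. C6 is its neighbour in the ring, a methylene carbon bonded to the other ring oxygen, O2. The two oxygen atoms are linked through a further methylene group. H6 sits on C6.

Three bonds change as drawn. C5-C6 breaks, which opens the ring. C6-H6 breaks, and C5-H6 forms, so the hydrogen moves from one carbon to its neighbour. C5, C6 and H6 are the three atoms of the ring at the transition state. In the product C5 belongs to an ethyl group on oxygen. C6 keeps one hydrogen and O2, and it is drawn with a negative formal charge beside a positive one on O2.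

What would one expect from these structures alone? The forecaster reasoned that the step is a carbene insertion read backwards. It reasoned that two bonds are given up for one new bond, so the product should lie high above the reactant. The forecaster assumed that the reverse insertion would cost only a small climb of its own, so the forward barrier should lie close to the height of the product. The forecaster concluded that the transition state would be late. It pictured a three-centre arrangement with H6 shared between the carbons across a long carbon-carbon distance. The forecaster inferred that C5-C6 would change before C6-H6. The forecaster held that this separation should give a path in two stages through a single transition state.

Now follow the path. Two conventions come in here: the level is B3LYP-D3(BJ)/def2-SVP in the gas phase and the energies are given in electronic energy, unless something else is named; a barrier is counted from the minimum at the reactant end of the path. Also, the charges are IAO charges and the bond orders are of Wiberg's kind, in the IAO basis.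

At the start of the stretch, look at where H6 stands relative to the two carbons and at the length of the ring bond: 1% into the stretch of the path in which the bonds change, the electronic energy at B3LYP-D3(BJ)/def2-SVP in the gas phase stands at 34.0 kcal/mol above the minimum at the reactant end of the path; C5-H6 is 2.47 Å long (bond order 0.00), C6-H6 is 1.09 Å long (0.95), C5-C6 is 2.06 Å long (0.81).

Next, look at the same three bonds in the middle of the stretch, where the hydrogen stands between C5 and C6: 50% into that stretch the energy stands at 79.6 kcal/mol; C5-H6 is 1.20 Å long (bond order 0.60), C6-H6 is 1.43 Å long (0.34), C5-C6 is 2.35 Å long (0.26).

Where does the top of the path lie? In the calculation, the transition state lies at 43% of the stretch of the path in which the bonds change. On the position: the blind forecast that the transition state would be late does not hold: judged by how far the bond changes have come, the transition state is central.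

Do the bonds change one after the other? The calculation says that C5-C6 reaches half of its change at 39% of the stretch of the path in which the bonds change, and that C6-H6 reaches half of its change at 45% of that stretch. On the sequence: the blind forecast that C5-C6 would change before C6-H6 along the path has the numbers leaning in its favour: they put C5-C6 ahead, though not by enough on every measure for a firm call. On the shape of the path: the forecast that the path would run in two stages does not hold: the path runs in one stage.

How high is the climb? The calculation gives an 80.4 kcal/mol barrier in electronic energy above the minimum at the reactant end of the path at B3LYP-D3(BJ)/def2-SVP in the gas phase. On the same geometries the second method gives an 83.9 kcal/mol barrier in electronic energy above the minimum at the reactant end of the path at ωB97M-V/def2-TZVP//B3LYP-D3(BJ)/def2-SVP in the gas phase. On the height: the blind forecast of 82.0 kcal/mol for the barrier in electronic energy above the minimum at the reactant end of the path at B3LYP-D3(BJ)/def2-SVP in the gas phase came out 1.6 kcal/mol too high, which counts as a hit.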